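`CCO[C@@H](C)[CH:4]=[O+:2][BH3-:8]`

H8-C4 has to form and B8-H8 has to break in the step drawn as `CCO[C@@H](C)[CH:4]=[O+:2][BH3-:8]>>CCO[C@@H](C)[CH2:4][O:2][BH2:8]`. The step drawn here, read from left to right, is a hydride shift from boron to carbon in the Lewis adduct of a borane and a carbonyl compound.

On the left, B8 carries H8 and two further hydrogens and is bonded to O2. O2 is doubly bonded to C4, and the drawing places a formal positive charge on O2 and a formal negative charge on B8. C4 bears one hydrogen of its own and is joined to a carbon that carries a methyl group, an ethoxy group and a hydrogen. That neighbouring carbon is a stereocentre, and none of its bonds changes in the drawing. On the right, C4 holds the former H8 as well as its own hydrogen, B8 keeps two hydrogens, and O2 stands between C4 and B8 with single bonds to both. The formal charges are gone. C4-O2 drops to a single bond. The reacting atoms form a chain, C4, O2, B8, and H8 passes from one neighbour of O2 to the other.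

What the structures alone cannot supply are the height of the barrier, the place of the transition state along the way, and the distances of H8 at points on the path. For what comes, the level is B3LYP-D3(BJ)/def2-SVP in the gas phase and the energies are given in electronic energy, unless something else is named; a barrier is counted from the minimum at the reactant end of the path. Bond orders are Wiberg bond orders in the IAO basis.

Where does the transition state lie? The transition state lies at 12% of the stretch of the path in which the bonds change. How high is the barrier? The calculation gives a barrier of 15.3 kcal/mol in electronic energy above the minimum at the reactant end of the path at B3LYP-D3(BJ)/def2-SVP in the gas phase. Beside it stands a barrier of 13.8 kcal/mol in electronic energy above the minimum at the reactant end of the path at ωB97M-V/def2-TZVP//B3LYP-D3(BJ)/def2-SVP in the gas phase. How far have the bond changes come at the transition state? Judged by how far the bond changes have come at the transition state, 10% on average (under 40% early, over 60% late), the transition state is early; the per cent of the stretch says where it lies on the way, which is another measure. Along the path the bonds change in one stage.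

The atom to follow along the path is H8, bonded to B8 on the left and to C4 on the right. Where does H8 stand at a point beyond the transition state? At 24% of the stretch of the path in which the bonds change the electronic energy at B3LYP-D3(BJ)/def2-SVP in the gas phase is 14.4 kcal/mol above the minimum at the reactant end of the path, with H8-C4 at 1.87 Å (bond order 0.15), B8-H8 at 1.27 Å (0.75).

The bonds to read are H8-C4 and B8-H8. At 98% of that stretch the energy is -17.0 kcal/mol, with H8-C4 at 1.12 Å (bond order 0.88), B8-H8 at 2.02 Å (0.04). At 98% of that stretch the path is not yet at its end: the energy there lies 22.2 kcal/mol above the minimum at the product end of the path. For the step as a whole, the calculation finds a reaction energy in electronic energy between the minima at the two ends of the path at B3LYP-D3(BJ)/def2-SVP in the gas phase that comes to -39.2 kcal/mol.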